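Start with the groups on the reacting atoms as drawn: `[CH2:1]=[CH:3][CH2:8][O:5][CH:4]=[S:6]>>[CH2:1]([CH:3]=[CH2:8])[S:6][CH:4]=[O:5]`. On the left, O5 bears an allyl group through C8, and the double bond of that group lies between C3 and C1. On its other side, O5 is joined to C4, which carries one hydrogen and a double bond to S6. The allyl group has no substituent. On the right, S6 holds the allyl group through C1, and C4 has a double bond to O5.

What must change? S6-C1 forms and O5-C8 breaks. C4-O5 rises to a double bond, and S6-C4 drops to a single bond. C8-C3 rises to a double bond, and C3-C1 drops to a single bond. The step drawn here, read from left to right, is a concerted [3,3] rearrangement of an O-allylic thiono compound to the S-allylic thiolo compound.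

How high should the climb be? The forecaster reasoned that sulfur was a large, soft atom and that bonding to it could begin at long distance. It judged that the weak carbon-sulfur double bond should make the reorganization cheap. And the overall energy change? The forecaster argued that a strong carbon-oxygen double bond and a carbon-sulfur single bond would replace a weak carbon-sulfur double bond and a carbon-oxygen single bond. It concluded that the gain from the carbonyl should greatly outweigh the loss of the single bond.

Now for the calculation. What follows is electronic energy at ωB97M-V/def2-TZVP on geometries from B3LYP-D3(BJ)/def2-SVP in the gas phase wherever nothing else is named, with each barrier counted from the reactant at its lowest located minimum. The calculation puts the saddle point at a barrier of 35.4 kcal/mol in electronic energy above the reactant at its lowest located minimum at ωB97M-V/def2-TZVP//B3LYP-D3(BJ)/def2-SVP in the gas phase. The blind forecast of 24.0 kcal/mol for the barrier in electronic energy above the reactant at its lowest located minimum at ωB97M-V/def2-TZVP//B3LYP-D3(BJ)/def2-SVP in the gas phase was 11.4 kcal/mol too low.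

Is that the only barrier you can quote? Add the vibrations and you have a barrier of 33.6 kcal/mol in electronic energy with zero-point energy above the reactant at its lowest located minimum at ωB97M-V/def2-TZVP//B3LYP-D3(BJ)/def2-SVP in the gas phase. Move to enthalpy and you reach a barrier of 33.5 kcal/mol in enthalpy above the reactant at its lowest located minimum at ωB97M-V/def2-TZVP//B3LYP-D3(BJ)/def2-SVP in the gas phase. Free energy comes next, with a barrier of 34.2 kcal/mol in free energy (harmonic, 1 atm) above the reactant at its lowest located minimum at ωB97M-V/def2-TZVP//B3LYP-D3(BJ)/def2-SVP in the gas phase.

What does the treatment of low modes after Grimme do? Each vibration's entropy is placed between that of a harmonic oscillator and that of a free rotor, the softer the vibration, the closer to the rotor, while zero-point energy and enthalpy stay harmonic. With that treatment you get a barrier of 33.9 kcal/mol in free energy (low modes after Grimme, 1 atm) above the reactant at its lowest located minimum at ωB97M-V/def2-TZVP//B3LYP-D3(BJ)/def2-SVP in the gas phase. Going from electronic energy to free energy (low modes after Grimme, 1 atm) at B3LYP-D3(BJ)/def2-SVP in the gas phase lowers the barrier, counted from the reactant at its lowest located minimum, by 1.5 kcal/mol.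

And the standard state? The harmonic treatment now gives a barrier of 34.2 kcal/mol in free energy (harmonic, 1 M) above the reactant at its lowest located minimum at ωB97M-V/def2-TZVP//B3LYP-D3(BJ)/def2-SVP in the gas phase. The treatment of low modes gives a barrier of 33.9 kcal/mol in free energy (low modes after Grimme, 1 M) above the reactant at its lowest located minimum at ωB97M-V/def2-TZVP//B3LYP-D3(BJ)/def2-SVP in the gas phase.

Where does the step lead? The path ends with a -12.3 kcal/mol reaction energy in electronic energy between the minima at the two ends of the path at ωB97M-V/def2-TZVP//B3LYP-D3(BJ)/def2-SVP in the gas phase. It also carries a -11.2 kcal/mol reaction energy in electronic energy between the minima at the two ends of the path at B3LYP-D3(BJ)/def2-SVP in the gas phase. The separate molecules give a -11.5 kcal/mol reaction energy in electronic energy between the separate, relaxed molecules of the two sides at ωB97M-V/def2-TZVP//B3LYP-D3(BJ)/def2-SVP in the gas phase. The blind forecast of -18.0 kcal/mol for the reaction energy in electronic energy between the separate, relaxed molecules of the two sides at ωB97M-V/def2-TZVP//B3LYP-D3(BJ)/def2-SVP in the gas phase was 6.5 kcal/mol too low.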